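`Fc1cccc([C@:3]23O[C@H:2]([CH:7]=[CH:8]2)[C:6](C(F)(F)F)=[C:5]3C(F)(F)F)c1>>Fc1cccc(-[c:3]2o[cH:2][cH:7][cH:8]2)c1.FC(F)(F)[C:6]#[C:5]C(F)(F)F`

`COC(=O)C[C@:3]12O[C@H:2]([CH:7]=[CH:8]1)[C:6](C(F)(F)F)=[C:5]2C(F)(F)F>>COC(=O)C[c:3]1o[cH:2][cH:7][cH:8]1.FC(F)(F)[C:6]#[C:5]C(F)(F)F`

Read from left to right, both reactions drawn here are of one class: each is a retro-Diels-Alder loss of an alkyne from a 7-oxanorbornadiene to a furan.

The 3-fluorophenyl member and the (methoxycarbonyl)methyl member share one core and one set of bond changes. Each reactant is a bicycle: a six-membered carbon ring spanned by a single oxygen bridge. That oxygen links the two bridgehead carbons, C2 and C3. Two carbon bridges also run between the bridgeheads. One is the double bond C7-C8, with a hydrogen on each carbon. The other is the double bond C5-C6, with a trifluoromethyl group on each carbon. C2 carries a hydrogen.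

In both members, C3-C5 breaks and C2-C6 breaks. No new bond forms between atoms that were apart. C3-C8 rises to a double bond. C7-C2 rises to a double bond. C8-C7 drops to a single bond. C6-C5 becomes a triple bond.

The one thing changed is the group on C3, a bridgehead and one end of the breaking bond C3-C5. The group therefore sits directly on a reacting atom. In the 3-fluorophenyl member it is a benzene ring joined to C3 through a ring carbon, with fluorine meta to that link. In the (methoxycarbonyl)methyl member it is a methylene carbon joined to C3 and bearing a methyl ester.

Each reaction gives two products. One is a furan, whose five-membered ring holds the oxygen and C3, C8, C7 and C2, with the varied group still on C3. The other is the alkyne made of C5 and C6, with its two trifluoromethyl groups, and it is the same molecule from both members.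

The numbers compared are electronic energies at B3LYP-D3(BJ)/def2-SVP; a barrier means, for both members, the height above the reactant at its lowest located minimum; the geometries come from the gas phase for both media; at 1.0 kcal/mol or less a gap counts as too close to call.

The 3-fluorophenyl member comes to a barrier of 28.6 kcal/mol in the gas phase, the (methoxycarbonyl)methyl member to one of 32.5 kcal/mol; between the two lies a gap of 3.9 kcal/mol, the 3-fluorophenyl member being the lower.

For the 3-fluorophenyl member the barrier in a conductor-like polarizable continuum model of acetonitrile is 28.6 kcal/mol, for the (methoxycarbonyl)methyl member it is 32.6 kcal/mol; between the two lies a gap of 4.0 kcal/mol, the 3-fluorophenyl member being the lower.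

The change from the gas phase to the conductor-like model of acetonitrile moves the 3-fluorophenyl member's barrier by 0.0 kcal/mol and the (methoxycarbonyl)methyl member's by +0.1 kcal/mol; the (methoxycarbonyl)methyl member's barrier less the 3-fluorophenyl member's makes a gap of +3.9 kcal/mol before the change and of +4.0 kcal/mol after, a move of 0.1 kcal/mol.

With 202 pairs of 157 reactions of this class counted, the median size of a barrier's move is 0.2 kcal/mol, that of a gap's move 0.3 kcal/mol; 0.5 kcal/mol or less is the move of eight gaps in ten; where the gap is called in the gas phase, in 95 pairs, the order holds in the conductor-like model of acetonitrile in 90, turns in none and is too close to call in 5; this pair is one of those counted.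

Where a further pair of the class comes in, the gap in the conductor-like model of acetonitrile is usually found within 0.5 kcal/mol of the gap in the gas phase; the barriers themselves move no further in this class: 0.2 kcal/mol in the median against 0.3 kcal/mol; what is counted is what the change of medium does to a pair's gap, not the error of the continuum model.

For this pair the gap's move is 0.1 kcal/mol: within the 0.5 kcal/mol that covers eight cases of ten; the order of the two holds, with the 3-fluorophenyl member the lower in the gas phase as in the conductor-like model of acetonitrile.

How often such an estimate holds was counted on some computed cases of the class; for further cases it may hold less often.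

With the geometries unchanged, a better level, ωB97M-V/def2-TZVP, gives gas-phase barriers of 35.7 kcal/mol for the 3-fluorophenyl member and 38.2 kcal/mol for the (methoxycarbonyl)methyl member.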